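The phenyl member: `C[CH:1](C)[C@@H:6](c1ccccc1)[O:5][CH:9]=[O:2]>>C[C:1](C)=[CH:6]c1ccccc1.[O:5]=[CH:9][OH:2]`. The formyl member: `C[CH:1](C)[C@@H:6](C=O)[O:5][CH:9]=[O:2]>>C[C:1](C)=[CH:6]C=O.[O:5]=[CH:9][OH:2]`.

Taken from left to right as drawn, each of the two reactions is an ester pyrolysis (syn elimination of an acid from a carboxylic or carbonic ester).

One change between the two structures: the group on C6. It's a phenyl ring in the phenyl member and a formyl group in the formyl member. Left-hand side of each reaction: one molecule, a formate ester. C6 bears O5, O5 is bonded to C9, C9 carries the double bond to O2, and C6 is bonded to C1, the carbon holding H1 and two methyl groups. Right-hand side: two molecules, formic acid and an alkene with the two methyl groups on C1 and the changed group on C6. Bond changes are the same in both members, so I'll note them once. H1-O2 forms. H1-C1 breaks, and C6-O5 breaks. C1-C6 rises to a double bond. O5-C9 rises to a double bond, and C9-O2 drops to a single bond. The changed group sits directly on C6, an atom whose bonds change, on both sides: on the left C6 bears it beside O5, and on the right it stands on one end of the new double bond.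

Reactants and products keep their gas-phase structures, and the solvent model is applied to these in a single-point calculation; lower means more negative or less positive, and a lower member is named only where the two differ by more than 1.0 kcal/mol; what is compared throughout is the electronic reaction energy at B3LYP-D3(BJ)/def2-SVP; either member's reaction energy is a difference between the separate, relaxed molecules of the two sides: right-hand side less left-hand side.

The phenyl member's reaction energy in the gas phase amounts to 16.9 kcal/mol, the formyl member's to 12.1 kcal/mol; the difference comes to 4.8 kcal/mol, and the lower value belongs to the formyl member.

In a conductor-like polarizable continuum model of acetonitrile the reaction energy of the phenyl member is 13.8 kcal/mol and that of the formyl member 8.3 kcal/mol; the difference comes to 5.5 kcal/mol, and the lower value belongs to the formyl member.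

The difference, the formyl member's reaction energy less the phenyl member's, is what a formal exchange would cost or give: the formyl member's reaction forwards together with the phenyl member's backwards.

The phenyl member's reaction energy shifts by -3.1 kcal/mol between the gas phase and the conductor-like model of acetonitrile; the formyl member's shifts by -3.8 kcal/mol; the difference was -4.8 kcal/mol and becomes -5.5 kcal/mol: a change of 0.7 kcal/mol.

Within the class (204 counted pairs from 220 reactions), 0.4 kcal/mol is the median size of a difference's change, 2.9 kcal/mol that of a reaction energy's shift; in eight pairs out of ten the change is 0.7 kcal/mol or less; for the 128 pairs that can be ranked in the gas phase, the ranking in the conductor-like model of acetonitrile is the same in 115, reversed in none and too close to call in 13; this pair was itself counted for the class.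

For one more pair from the class, the difference in the gas phase is kept as the estimate in the conductor-like model of acetonitrile, with 0.7 kcal/mol either way covering eight cases out of ten; the ranking is kept in 115 of 128 ranked pairs; one reaction energy alone shifts by 2.9 kcal/mol in the median, at least double the 0.4 kcal/mol of a difference; the 0.7 kcal/mol reflects how the differences scatter, not how accurate the continuum model is.

This pair's own difference changes by 0.7 kcal/mol between the two settings, within the rule's 0.7 kcal/mol; and the formyl member keeps the lower reaction energy from the gas phase to the conductor-like model of acetonitrile.

How often such an estimate holds was counted on some computed cases of the class; for further cases it may hold less often.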